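Here is the step I am stuck on, `c1cc(/[CH:2]=[CH:1]/[C:6](c2cc(sc2C)C)=O)ccc1N1CCCCC1.C[S-:7]>>c1(ccc([C@H:2]([S:7]C)/[CH:1]=[C:6](/[O-])c2c(C)sc(C)c2)cc1)N1CCCCC1`: how high is its barrier, and how long is the forming bond at the transition state?

The forecaster reasoned that a soft sulfur anion should attack C2 and send negative charge through C1 onto the carbonyl oxygen. Let me give you the rest of that reasoning before any number. The forecaster pictured the anion in the gas phase as bound to polarised hydrogens and the carbonyl region. Part of that binding should be lost as the sulfur moves to C2, and that loss should add to the barrier. The forecaster argued that the para piperidinyl nitrogen would push density through the ring and make C2 less electrophilic. It reasoned that addition would sacrifice this conjugation because C2 would become tetrahedral. The dimethylthienyl group should weaken the acceptor slightly further. The forecaster concluded that these effects would give a real barrier. The forecaster reasoned that the partial carbon-sulfur bond should stay long because of sulfur's large, polarisable atom. The forecaster saw the structures, the changing bonds, the method and the questions, but no number.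

Now to what the calculation holds. This is a conjugate addition of a thiolate to an unsaturated carbonyl compound. Read your structures next. In the reactant C1 and C2 share a double bond, C2 bears the benzene ring with the piperidine ring at its para position, and C6 carries the carbonyl oxygen and the dimethylthiophene ring. In the product C2-S7 is a new bond, C1-C2 falls to a single bond, C6-C1 becomes a double bond, and the oxygen ends singly bonded to C6 and bears the negative charge.

The origin of both geometries and energies is OrbMol v2, a neural network potential. The potential approximates ωB97M-V/def2-TZVPD. A small network trained on related steps at the potential's target DFT level corrected geometries and energies alike. Numbers mean gas-phase electronic energy, measured from the complex of the two partners.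

How high, then, is the climb? The computation finds an 8.8 kcal/mol barrier. The blind guess of 9.0 kcal/mol for the barrier lies 0.2 kcal/mol over the calculated value. For the step as a whole, the computation finds a reaction energy that comes to 0.0 kcal/mol, between the path's two minima. The start is one located arrangement of the partners, in one conformer, which need not be the lowest.

Your second question concerns the forming bond. The charges and the Wiberg bond orders were taken from GFN2-xTB. The saddle point shows a bond order of 0.23 for C2-S7 at the saddle, beside a bond order of 1.57 for C1-C2 and a bond order of 1.17 for C6-C1. The methanethiolate has given up electron density at the saddle point, and the substrate has taken up electron density at the saddle point. In the product the optimised structure has C2-S7 at 1.89 Å at the end of the path. At the transition state the computed geometry shows C2-S7 measuring 2.77 Å at the saddle. The forecast of 2.40 Å for C2-S7 is 0.37 Å shorter than the calculated value. The saddle point lies below the separated partners.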